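A: Bonds made and broken in `CCOC(=O)[C:2](=[CH2:1])[C:4](C(=O)OC)=[N+:6]=[N-:9]>>CCOC(=O)[C:2]1=[C:4](C(=O)OC)[N:6]=[N:9][CH2:1]1`: C1-N9 forms, C1-C2 and C4-N6 each drop to a single bond and C2-C4 rises to a double bond.

B: Does anything break outright?

A: As drawn, no bond breaks. The ethyl ester stays on C2 and the methyl ester stays on C4. In the reactant N6 carries a formal positive charge and N9 a formal negative one; the product shows neither charge. The new bond joins the end nitrogen N9 to the methylene carbon C1, and the product has a ring of five atoms: C1, C2, C4, N6 and N9.

B: What do we call the step?

A: As drawn, from left to right, this step is a 1,5-electrocyclisation of a vinyldiazo compound to a 3H-pyrazole.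

B: Where do the structures come from?

A: The saddle point and the minima on both sides were optimised at B3LYP-D3(BJ)/def2-SVP, and every other level is a single point on those structures.

B: Then two questions stand open. How high is the saddle point above the reactant, and how far does that number differ from level to level?

A: For the energies, the level is B3LYP-D3(BJ)/def2-SVP in the gas phase and the energies are given in electronic energy, unless something else is named; a barrier is counted from the reactant at its lowest located minimum. On the geometry's own level, the step carries a 31.2 kcal/mol barrier in electronic energy above the reactant at its lowest located minimum at B3LYP-D3(BJ)/def2-SVP in the gas phase.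

B: Which number comes from B3LYP/def2-SVP?

A: That single point gives a 32.1 kcal/mol barrier in electronic energy above the reactant at its lowest located minimum at B3LYP/def2-SVP//B3LYP-D3(BJ)/def2-SVP in the gas phase.

B: What comes next?

A: This single point returns a 31.2 kcal/mol barrier in electronic energy above the reactant at its lowest located minimum at ωB97X-D/6-311+G(d,p)//B3LYP-D3(BJ)/def2-SVP in the gas phase.

B: And ωB97X-D/def2-TZVP?

A: For that one the calculation has a 31.6 kcal/mol barrier in electronic energy above the reactant at its lowest located minimum at ωB97X-D/def2-TZVP//B3LYP-D3(BJ)/def2-SVP in the gas phase.

B: The two ends of the step are a separate question: the open chain against the ring. What lies between them?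

A: On the geometry's own level, the step has a reaction energy in electronic energy between the separate, relaxed molecules of the two sides at B3LYP-D3(BJ)/def2-SVP in the gas phase that comes to 2.0 kcal/mol.

B: Take the levels in the same order.

A: The next entry is a reaction energy in electronic energy between the separate, relaxed molecules of the two sides at B3LYP/def2-SVP//B3LYP-D3(BJ)/def2-SVP in the gas phase that comes to 2.2 kcal/mol. Then comes a reaction energy in electronic energy between the separate, relaxed molecules of the two sides at ωB97X-D/6-311+G(d,p)//B3LYP-D3(BJ)/def2-SVP in the gas phase that comes to -5.4 kcal/mol. The remaining level brings a reaction energy in electronic energy between the separate, relaxed molecules of the two sides at ωB97X-D/def2-TZVP//B3LYP-D3(BJ)/def2-SVP in the gas phase that comes to -4.7 kcal/mol.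

B: Back to the saddle point. Set each barrier against the geometry's own level, in that order.

A: Going from B3LYP-D3(BJ)/def2-SVP to B3LYP/def2-SVP//B3LYP-D3(BJ)/def2-SVP, in electronic energy in the gas phase, moves the barrier, counted from the reactant at its lowest located minimum, by 0.9 kcal/mol, which counts as about the same.

B: The next one?

A: Going from B3LYP-D3(BJ)/def2-SVP to ωB97X-D/6-311+G(d,p)//B3LYP-D3(BJ)/def2-SVP, in electronic energy in the gas phase, moves the barrier, counted from the reactant at its lowest located minimum, by 0.0 kcal/mol, which counts as about the same.

B: And the remaining one?

A: Going from B3LYP-D3(BJ)/def2-SVP to ωB97X-D/def2-TZVP//B3LYP-D3(BJ)/def2-SVP, in electronic energy in the gas phase, moves the barrier, counted from the reactant at its lowest located minimum, by 0.4 kcal/mol, which counts as about the same.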